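How high is the barrier of the step `C[C:7](C)=[S+:5][O-:6].COC(=O)[C:9](SC)=[CH2:3]>>COC(=O)[C@@:9]1(SC)[O:6][S:5][C:7](C)(C)[CH2:3]1`, and which number does the word barrier stand for?

In the alkene, C9 carries the ester group and the methylthio group, while C3 is a bare methylene end. In the other partner, C7 carries two methyl groups and a double bond to S5, and S5 bears the positive formal charge and O6 the negative one. The new bonds are C7-C3 and O6-C9, and C7-S5 and C3-C9 drop to single bonds. The product ring holds five atoms: O6, S5, C7, C3 and C9. As drawn, from left to right, this step is a 1,3-dipolar cycloaddition of a sulfine (a thiocarbonyl oxide) to an alkene.

The forecaster reasoned that the ester conjugation and the lone pairs of the methylthio group should narrow the frontier gap of the alkene. It expected that narrowing to keep the barrier down even with two methyl groups on C7. The forecaster reasoned that trading two pi bonds for two new single bonds should be strongly downhill. It expected the weak carbon-sulfur pi bond and the weak sulfur-oxygen bond of the ring to take some of that back, but it was mistaken about the pi bond: that bond is broken, so its weakness makes the step more downhill. The forecaster thought the substituted ring carbons C9 and C7 would cost energy as well. It expected a clearly exothermic outcome short of the extreme.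

What follows is electronic energy at ωB97M-V/def2-TZVP on geometries from B3LYP-D3(BJ)/def2-SVP in the gas phase wherever nothing else is named, with each barrier counted from the separated molecules. This step's numbers are for its endo transition state. The calculation gives a barrier of 13.0 kcal/mol in electronic energy above the separated molecules at ωB97M-V/def2-TZVP//B3LYP-D3(BJ)/def2-SVP in the gas phase. For the height of the saddle point, the blind forecast of 13.0 kcal/mol for the barrier in electronic energy above the separated molecules at ωB97M-V/def2-TZVP//B3LYP-D3(BJ)/def2-SVP in the gas phase came out exactly right, which counts as a hit.

The next question is what the kind of energy does to this number. Zero-point energy is the energy of vibration that every molecule keeps in its lowest vibrational state. With that term the step has a barrier of 14.7 kcal/mol in electronic energy with zero-point energy above the separated molecules at ωB97M-V/def2-TZVP//B3LYP-D3(BJ)/def2-SVP in the gas phase. Next comes a barrier of 14.0 kcal/mol in enthalpy above the separated molecules at ωB97M-V/def2-TZVP//B3LYP-D3(BJ)/def2-SVP in the gas phase. The thermal treatment then leads to a barrier of 29.1 kcal/mol in free energy (harmonic, 1 atm) above the separated molecules at ωB97M-V/def2-TZVP//B3LYP-D3(BJ)/def2-SVP in the gas phase. A different handling of the low modes leads to a barrier of 29.2 kcal/mol in free energy (low modes after Grimme, 1 atm) above the separated molecules at ωB97M-V/def2-TZVP//B3LYP-D3(BJ)/def2-SVP in the gas phase. A change of standard state gives a barrier of 27.2 kcal/mol in free energy (harmonic, 1 M) above the separated molecules at ωB97M-V/def2-TZVP//B3LYP-D3(BJ)/def2-SVP in the gas phase. With both changes in place the step has a barrier of 27.3 kcal/mol in free energy (low modes after Grimme, 1 M) above the separated molecules at ωB97M-V/def2-TZVP//B3LYP-D3(BJ)/def2-SVP in the gas phase.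

From where does the count begin? Here the calculation finds a barrier of 21.0 kcal/mol in electronic energy above the complex of the two partners at ωB97M-V/def2-TZVP//B3LYP-D3(BJ)/def2-SVP in the gas phase. The thermal counterpart is a barrier of 22.8 kcal/mol in free energy (low modes after Grimme, 1 M) above the complex of the two partners at ωB97M-V/def2-TZVP//B3LYP-D3(BJ)/def2-SVP in the gas phase. Counted from the complex of the two partners the barrier in electronic energy at B3LYP-D3(BJ)/def2-SVP in the gas phase is 12.9 kcal/mol higher than counted from the separated molecules. The depth of the complex is no sharp number here: in a double-zeta basis close partners borrow each other's basis functions, and that lowers both the complex and the transition state by a few kcal/mol against the separated molecules.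

The path ends in the ring `COC(=O)[C@]1(SC)CC(C)(C)SO1`. The path shows a -26.1 kcal/mol reaction energy in electronic energy between the minima at the two ends of the path at B3LYP-D3(BJ)/def2-SVP in the gas phase. The refined energies give a -24.1 kcal/mol reaction energy in electronic energy between the minima at the two ends of the path at ωB97M-V/def2-TZVP//B3LYP-D3(BJ)/def2-SVP in the gas phase. The step has a -32.2 kcal/mol reaction energy in electronic energy between the separate, relaxed molecules of the two sides at ωB97M-V/def2-TZVP//B3LYP-D3(BJ)/def2-SVP in the gas phase. The blind forecast of -27.0 kcal/mol for the reaction energy in electronic energy between the separate, relaxed molecules of the two sides at ωB97M-V/def2-TZVP//B3LYP-D3(BJ)/def2-SVP in the gas phase came out 5.2 kcal/mol too high.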